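Which bonds change in `O=[C:2]1[CH:8]=[C:5](Cl)[C@@H:1]1F>>O=[C:2]=[CH:8]/[C:5](Cl)=[CH:1]\F`, and what sits at the reacting atoms?

Fluorine and one hydrogen sit on C1, chlorine sits on the neighbouring C5, C2 carries the carbonyl oxygen, and C8 carries one hydrogen. As drawn, from left to right, this step is an electrocyclic ring opening of a cyclobutenone to a vinylketene. The reactant `O=[C:2]1[CH:8]=[C:5](Cl)[C@@H:1]1F` is a four-membered ring of C1, C2, C8 and C5, with a carbon-carbon double bond between C8 and C5. The single bond C2-C1 breaks, and the ring opens there. C2-C8 rises to a double bond, C5-C1 rises to a double bond, and C8-C5 drops to a single bond. The product `O=[C:2]=[CH:8]/[C:5](Cl)=[CH:1]\F` is an open chain of the same four carbons, with the ketene unit at C2 and C8 joined to an alkene unit at C5 and C1. C1, a stereocentre in the reactant, is an alkene carbon in the product.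

No structure was relaxed in a solvent model: each such model acts on the gas-phase geometries as they are; barriers are told in electronic energy, at B3LYP-D3(BJ)/def2-SVP; barriers are heights above the reactant at its lowest located minimum. This step's barrier is 31.0 kcal/mol in the gas phase and 32.0 kcal/mol in a conductor-like polarizable continuum model of toluene, a shift of +1.0 kcal/mol with the change of medium. Among the steps counted for the class, 919 in all, the barrier shifts by a median of +0.8 kcal/mol, in eight of ten steps by +0.3 kcal/mol to +1.1 kcal/mol; this step, itself counted, lies within that span. With a further step of the class in view, its barrier in the gas phase plus 0.8 kcal/mol stands for the one in the conductor-like model of toluene, the margin being 0.5 kcal/mol, the span's greatest distance from the median; the margin speaks of the shift alone and leaves open whether the continuum model is right; with 0.5 kcal/mol of margin on 0.8 kcal/mol, eight cases of ten share the sign of the shift, while its size runs from +0.3 kcal/mol to +1.1 kcal/mol. On the present step 31.0 kcal/mol plus 0.8 kcal/mol comes out at 31.8 kcal/mol, while the conductor-like model of toluene gives 32.0 kcal/mol; the gap, 0.2 kcal/mol, lies inside the margin; had nothing been added, 1.0 kcal/mol would lie between the two.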